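`O[c:2]1[nH][cH:6][c:9]([CH3:15])[n:16]1>>O[C+:2]1N[CH-:6][C:9](=[CH2:15])[NH:16]1` is the first reaction, and its named atoms all belong to one molecule, `O[c:2]1[nH][cH:6][c:9]([CH3:15])[n:16]1`. The molecule is a ring of five atoms with two nitrogens in it, a hydroxyl group and a methyl group on it. C2 is the ring carbon that bears the hydroxyl group, and both ring nitrogens are bonded to it. N16 is the ring nitrogen that carries no hydrogen; its neighbours are C2 and C9. C9 is the ring carbon with the methyl group, C15 is the methyl carbon, and H15 is one of the hydrogens on C15. C6 is the ring carbon with one hydrogen, bonded to C9 and to the unlabelled nitrogen, which has a hydrogen of its own.

`O=[CH:11][CH2:5][O:3][CH2:14][CH3:10]>>[CH2:10]=[CH2:14].O=[CH2:11].[O:3]=[CH2:5]` is the second reaction, and its named atoms also come from one molecule, `O=[CH:11][CH2:5][O:3][CH2:14][CH3:10]`. This is an open chain with an aldehyde group at one end and an ethyl ether at the other. C11 is the aldehyde carbon. C5 is the methylene carbon between C11 and O3, the ether oxygen. C14 is the methylene carbon of the ethyl group, bonded to O3, C10 is the methyl carbon at the end of the chain, and H10 is one of the hydrogens on C10.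

Which bonds change in the ring compound? C15-H15 breaks and N16-H15 forms: the hydrogen passes from the methyl carbon to the ring nitrogen. C15-C9 rises to a double bond, which stands outside the ring. C9-C6 drops to a single bond, and C2-N16 drops to a single bond. The product `O[C+:2]1N[CH-:6][C:9](=[CH2:15])[NH:16]1` keeps the ring and the hydroxyl group. New in it are a methylene group on C9, a hydrogen on N16, a formal positive charge on C2 and a formal negative charge on C6.

Which bonds change in the chain? C10-H10 breaks and C11-H10 forms: the hydrogen passes from one end of the chain to the aldehyde carbon at the other. C14-O3 breaks, and C5-C11 breaks. C10-C14 rises to a double bond, and O3-C5 rises to a double bond. At the transition state the reacting atoms form a ring of six atoms: H10, C10, C14, O3, C5 and C11. What comes out is ethene, `[CH2:10]=[CH2:14]`, and formaldehyde from two places: `O=[CH2:11]` holds the old aldehyde carbon with its new hydrogen, `[O:3]=[CH2:5]` holds the old ether oxygen and its methylene carbon.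

Where are the two alike, and where do they part? In each drawing a hydrogen leaves a methyl carbon, and that carbon ends in a carbon-carbon double bond. In the first reaction the hydrogen arrives on a nitrogen, and the product is drawn with formal charges. In the second reaction the hydrogen arrives on a carbon, two bonds between heavy atoms break, and every product is drawn without charge. Counted over the drawings, the second reaction turns one molecule into three, the first reaction one into one; in both a hydrogen is among the atoms whose bonds form or break.

How high is each barrier, and what does each kind of energy do to it?

The level is ωB97M-V/def2-TZVP on geometries from B3LYP-D3(BJ)/def2-SVP in the gas phase throughout; each barrier is counted from the minimum at the reactant end of the path. The frequencies at B3LYP-D3(BJ)/def2-SVP give the zero-point and thermal terms; the temperature is 298.15 K.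

The first reaction's barrier in kcal/mol: electronic energy 86.6; with zero-point energy 82.2; enthalpy 82.1; free energy (harmonic, 1 atm) 82.3; free energy (low modes after Grimme, 1 M) 82.3. From electronic energy to free energy, the second reaction's barrier in kcal/mol reads 90.4, 84.6 (zero-point energy added), 84.7 (enthalpy), 84.8 (free energy, harmonic, 1 atm), 84.6 (free energy, low modes after Grimme, 1 M).

What does the step from electronic energy to zero-point energy amount to in each? In the calculation, zero-point energy shifts the second reaction's barrier by -5.8 kcal/mol and the first reaction's by -4.4 kcal/mol; 1.4 kcal/mol lies between the two steps, and the lower one is the second reaction's.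

Which of the steps along the five kinds of energy moves each barrier furthest? Here the computed values say that in both reactions the step that moves the barrier most is zero-point energy: -4.4 kcal/mol in the first, -5.8 kcal/mol in the second.

What comes with the step to free energy? According to the computed frequencies, going from enthalpy to free energy (harmonic, 1 atm) moves the first reaction's barrier by +0.2 kcal/mol and the second's by +0.1 kcal/mol: about the same step in both.

What does the change of standard state do?

A move of the standard state from 1 atm to 1 M changes neither free-energy barrier: one species goes in and one saddle point comes out in each reaction.

Where does that leave the two barriers relative to each other? From one end of the series to the other, in electronic energy the second reaction's barrier is the higher by 3.8 kcal/mol, in free energy (low modes after Grimme, 1 M) by 2.3 kcal/mol: the gap has shrunk by 1.5 kcal/mol.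

How often does a pair of this kind show this order of the zero-point steps? As in 73 of 100 pairs of this kind, the reaction whose molecule ends as more has the lower zero-point step.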